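How does this sulfur ring come apart, and what does that cost?

Good question, so let us take it slowly and begin with the drawing: `CN(C)C(=O)[C:4]1=[C:1](C(F)(F)F)[CH2:6][S:5](=O)(=O)[CH2:8]1>>CN(C)C(=O)[C:4]([C:1](C(F)(F)F)=[CH2:6])=[CH2:8].O=[S:5]=O`. The reactant is a five-membered ring. S5 carries two oxygens and is bonded to the methylene carbons C6 and C8. The trifluoromethyl group sits on C1, next to C6. The dimethylamide group sits on C4, next to C8. C1 and C4 share the ring double bond. Two bonds break, C6-S5 and C8-S5. C6-C1 and C4-C8 each rise to a double bond, and C1-C4 drops to a single bond. As drawn, from left to right, this step is a cheletropic loss of sulfur dioxide from a 3-sulfolene to a diene.

Here is what a forecaster expected from the structures alone. The forecaster reasoned that the step would be pericyclic and concerted, so the path should run through one barrier with no intermediate. The forecaster argued, mistakenly, that the dimethylamide group would take up the developing allylic character at C8 through its carbonyl; in fact the group sits on C4, the middle carbon of that allyl unit, so a charge or radical at C8 cannot spread into it. Building on that premise, the forecaster expected the trifluoromethyl group to offer no such relief to C6, so C8-S5 should loosen ahead of C6-S5. The forecaster reasoned that forming a conjugated diene would release energy, and that this would put the transition state midway along the path. The forecaster thought the two groups on the ring double bond would unsettle the reactant slightly, so the barrier should sit a little below that of the bare ring.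

Now let us walk the path from the reactant end. The level is B3LYP-D3(BJ)/def2-SVP in the gas phase and the energies are given in electronic energy, unless something else is named; a barrier is counted from the minimum at the reactant end of the path, and bond orders are Wiberg bond orders in the IAO basis. Keep your eye on C6-S5 and C8-S5. 1% into the stretch of the path in which the bonds change, the electronic energy at B3LYP-D3(BJ)/def2-SVP in the gas phase stands at 6.0 kcal/mol above the minimum at the reactant end of the path; C6-S5 is 1.90 Å long (bond order 0.69), C8-S5 is 1.88 Å long (0.71).

Where does the transition state lie? The transition state comes at 45% of the stretch of the path in which the bonds change. The blind forecast that the transition state would be central holds: judged by how far the bond changes have come, the transition state is central. The saddle point carries a barrier of 21.2 kcal/mol in electronic energy above the minimum at the reactant end of the path at B3LYP-D3(BJ)/def2-SVP in the gas phase. Right beside it stands a barrier of 36.0 kcal/mol in electronic energy above the minimum at the reactant end of the path at ωB97M-V/def2-TZVP//B3LYP-D3(BJ)/def2-SVP in the gas phase. On the height of the barrier, the blind forecast of 32.0 kcal/mol for the barrier in electronic energy above the minimum at the reactant end of the path at B3LYP-D3(BJ)/def2-SVP in the gas phase lies 10.8 kcal/mol over the calculated value. Now the shape of the path. The blind forecast that the path would run in one stage holds: the path runs in one stage.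

Do C6-S5 and C8-S5 change together or one after the other? The forecast that C8-S5 would change before C6-S5 along the path has the numbers leaning against it: they put C6-S5 ahead, though not by enough on every measure for a firm call. C6-S5 is half changed at 38% of the stretch of the path in which the bonds change, and C8-S5 is half changed at 46% of that stretch.

Look again at C6-S5 and C8-S5 further on. 100% into the stretch of the path in which the bonds change, the electronic energy at B3LYP-D3(BJ)/def2-SVP in the gas phase stands at 9.6 kcal/mol above the minimum at the reactant end of the path; C6-S5 is 3.01 Å long (bond order 0.03), C8-S5 is 2.85 Å long (0.06). The point at 100% of that stretch is not the path's end: its energy stands 6.5 kcal/mol above the minimum at the product end of the path. The whole step comes to a reaction energy of 3.1 kcal/mol in electronic energy between the minima at the two ends of the path at B3LYP-D3(BJ)/def2-SVP in the gas phase. The forecast that forming the diene would release energy does not hold at this level: between these minima the step is uphill. A basis as small as def2-SVP describes oxidised sulfur poorly. B3LYP-D3(BJ)/def2-SVP puts this step's reaction energy too low: on the same geometries ωB97M-V/def2-TZVP gives +14.6 kcal/mol.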